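On seeing the structures, the forecaster thought of a group exchange across four centres. The reaction is `N=[CH2:1].C=[C:9](C)[N:6](N)N>>C=[CH:9]C.[H]/N=[CH:1]\[N:6](N)N`, and partner A is `[CH2:1]=N`, which bears C1 and H1, and partner B is `C=[C:9](C)[N:6](N)N`, which bears N6 and C9. As drawn, C1-H1 breaks and N6-C9 breaks, while C9-H1 forms and N6-C1 forms. The reacting atoms C1, H1, C9 and N6 close a ring of four atoms at the transition state.

The forecaster reasoned that the hydrogen would have to be carried across this small cycle while the lone pair of the nitrogen reached for the imine carbon. It reasoned that an exchange of this kind should be costly. Two features were expected to ease the climb. The forecaster pictured the imine carbon as electrophilic, so that attack by the nitrogen could begin while the hydrogen had yet to move. The forecaster argued that the amino groups on the nitrogen would make it a poorer donor and a better leaving group, which should help its departure from the alkene carbon and should hinder its attachment to the imine carbon. The forecaster judged that the same kinds of bonds would be traded on both sides, so that the reaction energy should lie close to zero. From this balance the forecaster inferred that the transition state should be central. The hydrogen was expected to stand about midway between its two carbons, and the new carbon-nitrogen bond was expected to be still long.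

The geometry of the saddle point comes before any energy. In partner A, the optimised structures have C1-H1 at 1.10 Å at the reactant end of the path and C1-H1 at 1.53 Å at the transition state. The forecast of 1.35 Å for C1-H1 came out 0.18 Å too short. The hydrogen is received by partner B, where the calculation places C9-H1 at 1.33 Å; the finished bond has C9-H1 at 1.10 Å at the product end of the path. The bond from the nitrogen to the imine carbon is the next to ask about. For it the saddle point shows N6-C1 at 1.65 Å at the transition state, against N6-C1 at 1.38 Å at the product end of the path. On this distance, the blind forecast of 1.95 Å for N6-C1 at the transition state came out 0.30 Å too long. The fourth bond of the ring goes from N6-C9 at 1.40 Å at the reactant end of the path to N6-C9 at 1.57 Å at the transition state.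

How far each bond has come is a matter of bond orders, and here the charges are IAO charges and the bond orders are of Wiberg's kind, in the IAO basis, at B3LYP-D3(BJ)/def2-SVP. For the two bonds to hydrogen, C1-H1 stands at 66% of its change in bond order at the transition state, and C9-H1 stands at 55% of its change in bond order. For the two bonds at nitrogen, N6-C1 stands at 58% of its change in bond order, whereas N6-C9 stands at 28% of its change in bond order. Over the whole ring, the four forming and breaking bonds have made 52% of their change in bond order on average, and the analysis assigns a synchronicity of 0.85 at the transition state. Along the path the bonds change in one stage. As for the place of the saddle point on the path, the blind forecast that the transition state would be central holds: this is a central transition state.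

The exchange of charge between the molecules is the next question: partner A has taken up 0.03 e of charge at the transition state. The frontier orbitals can be set beside this, and the gap from the HOMO of partner A to the LUMO of partner B at B3LYP-D3(BJ)/def2-SVP, 8.2 eV, is larger than the gap from the HOMO of partner B to the LUMO of partner A at B3LYP-D3(BJ)/def2-SVP, 5.1 eV.

The energies remain. Their convention is stated once: the level is ωB97M-V/def2-TZVP//B3LYP-D3(BJ)/def2-SVP in the gas phase and the energies are given in electronic energy, unless something else is named; a barrier is counted from the complex of the two partners. Bringing each molecule into the shape it has at the saddle point has a price, and the electronic distortion energy of partner A at B3LYP-D3(BJ)/def2-SVP in the gas phase, 46.5 kcal/mol, is larger than that of partner B, 29.0 kcal/mol. Against these two costs stands an electronic interaction energy of -2.4 kcal/mol between the two distorted partners at the transition state at B3LYP-D3(BJ)/def2-SVP in the gas phase. Between the ends of the path the calculation finds a reaction energy of -6.6 kcal/mol in electronic energy between the minima at the two ends of the path at ωB97M-V/def2-TZVP//B3LYP-D3(BJ)/def2-SVP in the gas phase. At this level, and between these minima, the step is more downhill than the nearly thermoneutral exchange that the forecaster expected. Counted from the free molecules, the climb comes out as a 73.2 kcal/mol barrier in electronic energy above the separated molecules at B3LYP-D3(BJ)/def2-SVP in the gas phase. From the complex, the step has an 84.6 kcal/mol barrier in electronic energy above the complex of the two partners at ωB97M-V/def2-TZVP//B3LYP-D3(BJ)/def2-SVP in the gas phase. The blind forecast of 45.0 kcal/mol for the barrier in electronic energy above the complex of the two partners at ωB97M-V/def2-TZVP//B3LYP-D3(BJ)/def2-SVP in the gas phase came out 39.6 kcal/mol too low.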